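Start with the bonds you have to make and break, and read them off the drawing: `CO[C:6](=[O:5])[N-:7][N+:4]#[C:2]c1ccccc1>>CO[c:6]1[o:5][c:2](-c2ccccc2)[n:4][n:7]1`. What is new? C2-O5 forms. What goes? No bond breaks. As drawn, from left to right, this step is a ring closure of an N-acyl nitrile imine to a 1,3,4-oxadiazole. The ring closes through the carbonyl oxygen of the alkoxycarbonyl group on nitrogen, not through that group's alkoxy oxygen.

Now walk along the reactant with me. C2 carries the phenyl ring and is drawn triple-bonded to N4. N4 bears a formal positive charge and is bonded to N7, which bears a formal negative charge. N7 is bonded to C6, and C6 carries the methoxy group and the doubly bonded O5. So the chain runs C2, N4, N7, C6, O5, and its two ends meet in the new bond. The product has a five-membered ring and no formal charges. What else changes in the drawing? C2-N4 drops from a triple to a double bond, N7-C6 rises to a double bond, and C6-O5 drops to a single bond.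

That leaves you with three questions. How high is the saddle point between these two structures? From where do you count it? And what does the number do when the level changes?

Let us fix the terms: unless something else is named, an energy here is an electronic energy at ωB97M-V/def2-TZVP on geometries from B3LYP-D3(BJ)/def2-SVP in the gas phase and a barrier is counted from the reactant at its lowest located minimum. For this step the calculation gives a barrier of 9.8 kcal/mol at ωB97M-V/def2-TZVP//B3LYP-D3(BJ)/def2-SVP in the gas phase, in electronic energy, above the reactant at its lowest located minimum.

What about the other starting point, the minimum where the path itself begins? The same saddle point carries a barrier of 7.2 kcal/mol at ωB97M-V/def2-TZVP//B3LYP-D3(BJ)/def2-SVP in the gas phase, in electronic energy, above the minimum at the reactant end of the path.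

Now keep the structures and change the level. What does each one give? Keeping the structures of the saddle point and of the minima on both sides as B3LYP-D3(BJ)/def2-SVP gave them, the barrier in electronic energy above the reactant at its lowest located minimum in the gas phase is 11.4 kcal/mol at B3LYP-D3(BJ)/def2-SVP, 11.9 kcal/mol at M06-2X/6-31G(d), 11.9 kcal/mol at PBE0-D3(BJ)/def2-SVP and 9.8 kcal/mol at ωB97M-V/def2-TZVP.

Next, set two of these against the level that produced the geometries. Here is the first comparison: from B3LYP-D3(BJ)/def2-SVP to M06-2X/6-31G(d)//B3LYP-D3(BJ)/def2-SVP the barrier, counted from the reactant at its lowest located minimum, moves by 0.5 kcal/mol: the two values count as about the same; both barriers are in electronic energy in the gas phase. And here is the second: from B3LYP-D3(BJ)/def2-SVP to PBE0-D3(BJ)/def2-SVP//B3LYP-D3(BJ)/def2-SVP the barrier, counted from the reactant at its lowest located minimum, moves by 0.5 kcal/mol: the two values count as about the same; both barriers are in electronic energy in the gas phase.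

Where does the step lead? It leads to the ring `COc1nnc(-c2ccccc2)o1`. The step has a -33.1 kcal/mol reaction energy at ωB97M-V/def2-TZVP//B3LYP-D3(BJ)/def2-SVP in the gas phase, in electronic energy, between the minima at the two ends of the path. The other figure is a -24.2 kcal/mol reaction energy at B3LYP-D3(BJ)/def2-SVP in the gas phase, in electronic energy, between the minima at the two ends of the path.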